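The reactant `Brc1ccc(/[CH:7]=[CH:2]\[CH2:3][O:8][C:4]#[N:6])cc1` carries a para-bromophenyl group on the alkene carbon C7. The other alkene carbon, C2, is joined to the methylene carbon C3, and C3 bears the oxygen O8 of a cyanate group, whose carbon C4 ends in the nitrogen N6. The product `Brc1ccc([C@@H:7]([N:6]=[C:4]=[O:8])[CH:2]=[CH2:3])cc1` has N6 on C7, next to the aryl ring, and a terminal vinyl group made up of C2 and C3. Between the two structures N6-C7 forms and O8-C3 breaks, with the reacting atoms in a ring of six atoms at the transition state. C3-C2 and C4-O8 rise to double bonds, C2-C7 drops to a single bond and C4-N6 drops from a triple to a double bond. The step drawn here, read from left to right, is a [3,3]-sigmatropic rearrangement of an allylic cyanate or thiocyanate to an isocyanate or isothiocyanate.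

The forecaster reasoned that bond breaking and bond making should occur in one cyclic transition state with no intermediate. The forecaster concluded that the barrier should stay under what a stepwise ionization would need. It reasoned that the aryl group on C7 should stabilise this transition state. The forecaster argued that the isocyanate group would be much more stable than the cyanate group, and that the new carbon-nitrogen single bond would be stronger than the lost carbon-oxygen one. The reaction should therefore run downhill.

Unless something else is named, an energy here is an electronic energy at ωB97M-V/def2-TZVP on geometries from B3LYP-D3(BJ)/def2-SVP in the gas phase and a barrier is counted from the reactant at its lowest located minimum. The calculation places the saddle point at a 19.3 kcal/mol barrier above the reactant at its lowest located minimum, in electronic energy at ωB97M-V/def2-TZVP//B3LYP-D3(BJ)/def2-SVP in the gas phase. The blind forecast of 22.0 kcal/mol for the barrier in electronic energy above the reactant at its lowest located minimum at ωB97M-V/def2-TZVP//B3LYP-D3(BJ)/def2-SVP in the gas phase came out 2.7 kcal/mol too high.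

This is one number among several for the same saddle point. Zero-point energy enters first, with a 17.8 kcal/mol barrier above the reactant at its lowest located minimum, in electronic energy with zero-point energy at ωB97M-V/def2-TZVP//B3LYP-D3(BJ)/def2-SVP in the gas phase. The barrier, counted from the reactant at its lowest located minimum, falls by 1.5 kcal/mol when electronic energy with zero-point energy takes the place of electronic energy at B3LYP-D3(BJ)/def2-SVP in the gas phase. Enthalpy brings a 17.6 kcal/mol barrier above the reactant at its lowest located minimum, in enthalpy at ωB97M-V/def2-TZVP//B3LYP-D3(BJ)/def2-SVP in the gas phase. The barrier, counted from the reactant at its lowest located minimum, falls by 1.7 kcal/mol when enthalpy takes the place of electronic energy at B3LYP-D3(BJ)/def2-SVP in the gas phase.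

The free energy of activation is the free-energy gap between the saddle point and the reactant, the quantity that sets the rate of the step. The harmonic treatment gives an 18.7 kcal/mol barrier above the reactant at its lowest located minimum, in free energy (harmonic, 1 atm) at ωB97M-V/def2-TZVP//B3LYP-D3(BJ)/def2-SVP in the gas phase. The barrier, counted from the reactant at its lowest located minimum, moves by 0.6 kcal/mol when free energy (harmonic, 1 atm) takes the place of electronic energy at B3LYP-D3(BJ)/def2-SVP in the gas phase: the two values count as about the same. The treatment of the low modes comes next, with an 18.3 kcal/mol barrier above the reactant at its lowest located minimum, in free energy (low modes after Grimme, 1 atm) at ωB97M-V/def2-TZVP//B3LYP-D3(BJ)/def2-SVP in the gas phase. The change of standard state gives an 18.7 kcal/mol barrier above the reactant at its lowest located minimum, in free energy (harmonic, 1 M) at ωB97M-V/def2-TZVP//B3LYP-D3(BJ)/def2-SVP in the gas phase and, for the low modes, an 18.3 kcal/mol barrier above the reactant at its lowest located minimum, in free energy (low modes after Grimme, 1 M) at ωB97M-V/def2-TZVP//B3LYP-D3(BJ)/def2-SVP in the gas phase.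

The structures can also be kept while the method changes. With the saddle point and the minima on both sides kept as optimised at B3LYP-D3(BJ)/def2-SVP, the barrier in electronic energy above the reactant at its lowest located minimum in the gas phase comes to 14.5 kcal/mol at B3LYP-D3(BJ)/def2-SVP, 15.9 kcal/mol at B3LYP/6-31G(d), 18.2 kcal/mol at PBE0-D3(BJ)/def2-SVP and 19.3 kcal/mol at ωB97M-V/def2-TZVP. In electronic energy in the gas phase, the change from B3LYP-D3(BJ)/def2-SVP to B3LYP/6-31G(d)//B3LYP-D3(BJ)/def2-SVP raises the barrier, counted from the reactant at its lowest located minimum, by 1.4 kcal/mol. In electronic energy in the gas phase, the change from B3LYP-D3(BJ)/def2-SVP to PBE0-D3(BJ)/def2-SVP//B3LYP-D3(BJ)/def2-SVP raises the barrier, counted from the reactant at its lowest located minimum, by 3.7 kcal/mol.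

Solvent enters last. At B3LYP-D3(BJ)/def2-SVP, in electronic energy, a conductor-like polarizable continuum model of acetonitrile in place of the gas phase lowers the barrier, counted from the reactant at its lowest located minimum, by 1.7 kcal/mol. At B3LYP-D3(BJ)/def2-SVP, in electronic energy, the SMD (solvation model based on density) continuum model of acetonitrile in place of the gas phase lowers the barrier, counted from the reactant at its lowest located minimum, by 1.8 kcal/mol. A second solvent follows. At B3LYP-D3(BJ)/def2-SVP, in electronic energy, a conductor-like polarizable continuum model of toluene in place of the gas phase moves the barrier, counted from the reactant at its lowest located minimum, by 0.8 kcal/mol: the two values count as about the same. At B3LYP-D3(BJ)/def2-SVP, in electronic energy, the SMD (solvation model based on density) continuum model of toluene in place of the gas phase moves the barrier, counted from the reactant at its lowest located minimum, by 1.0 kcal/mol: the two values count as about the same.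

The path ends at the product. The step has a -25.8 kcal/mol reaction energy between the minima at the two ends of the path, in electronic energy at ωB97M-V/def2-TZVP//B3LYP-D3(BJ)/def2-SVP in the gas phase. The geometry's own method gives a -28.9 kcal/mol reaction energy between the minima at the two ends of the path, in electronic energy at B3LYP-D3(BJ)/def2-SVP in the gas phase. The step also has a -25.2 kcal/mol reaction energy between the reactant and the product, each at its lowest located minimum, in electronic energy at ωB97M-V/def2-TZVP//B3LYP-D3(BJ)/def2-SVP in the gas phase. On the energy of the whole step, the blind forecast of -26.0 kcal/mol for the reaction energy in electronic energy between the reactant and the product, each at its lowest located minimum at ωB97M-V/def2-TZVP//B3LYP-D3(BJ)/def2-SVP in the gas phase came out 0.8 kcal/mol too low, which counts as a hit.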